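When people quote "the barrier" of a reaction, which number do they mean?

Start with the bonds, and read them off the reaction as drawn: `CS(=O)(=O)[N:2]=[N+:5]=[N-:6].C1CO[CH:4]=[CH:9]C1>>CS(=O)(=O)[N:2]1[N:5]=[N:6][C@@H:9]2CCCO[C@H:4]12`. N2-C4 and N6-C9 are the two new bonds. C4-C9 drops to a single bond, and N2-N5 drops to a single bond too. The drawn product carries a new ring of five atoms. As drawn, from left to right, this step is a 1,3-dipolar cycloaddition of an azide to an alkene.

How high is the saddle point of this step above the two starting molecules? Does that height depend on the kind of energy we quote? Does it depend on the level of theory?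

We need one convention to begin with: energies are given in electronic energy at ωB97M-V/def2-TZVP//B3LYP-D3(BJ)/def2-SVP in the gas phase and a barrier is counted from the separated molecules, unless something else is named. In that reckoning the step has a barrier that comes to 18.5 kcal/mol in electronic energy above the separated molecules at ωB97M-V/def2-TZVP//B3LYP-D3(BJ)/def2-SVP in the gas phase.

Now walk through the kinds of energy, starting from this bare electronic value. With zero-point energy the step has a barrier that comes to 19.7 kcal/mol in electronic energy with zero-point energy above the separated molecules at ωB97M-V/def2-TZVP//B3LYP-D3(BJ)/def2-SVP in the gas phase. The enthalpy of activation is the energy needed to reach the saddle point from the separated molecules at constant pressure, with the zero-point and thermal energies of both counted in. In enthalpy the step shows a barrier that comes to 19.1 kcal/mol in enthalpy above the separated molecules at ωB97M-V/def2-TZVP//B3LYP-D3(BJ)/def2-SVP in the gas phase. Going from electronic energy to enthalpy at B3LYP-D3(BJ)/def2-SVP in the gas phase moves the barrier, counted from the separated molecules, by 0.6 kcal/mol: the two values count as about the same.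

Free energy comes next, and it brings two further settings, the treatment of low modes and the standard state. Harmonic modes give a barrier that comes to 33.3 kcal/mol in free energy (harmonic, 1 atm) above the separated molecules at ωB97M-V/def2-TZVP//B3LYP-D3(BJ)/def2-SVP in the gas phase. The low modes after Grimme give a barrier that comes to 33.7 kcal/mol in free energy (low modes after Grimme, 1 atm) above the separated molecules at ωB97M-V/def2-TZVP//B3LYP-D3(BJ)/def2-SVP in the gas phase. At the other standard state, the harmonic treatment gives a barrier that comes to 31.4 kcal/mol in free energy (harmonic, 1 M) above the separated molecules at ωB97M-V/def2-TZVP//B3LYP-D3(BJ)/def2-SVP in the gas phase. The Grimme treatment there gives a barrier that comes to 31.8 kcal/mol in free energy (low modes after Grimme, 1 M) above the separated molecules at ωB97M-V/def2-TZVP//B3LYP-D3(BJ)/def2-SVP in the gas phase.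

Now keep the geometries and vary the level of theory. Level after level on the same structures (the saddle point and the minima on both sides, from B3LYP-D3(BJ)/def2-SVP), the barrier in electronic energy above the separated molecules in the gas phase reads 9.8 kcal/mol at B3LYP-D3(BJ)/def2-SVP, 16.9 kcal/mol at B3LYP/6-31G(d), 15.4 kcal/mol at B3LYP-D3(BJ)/def2-TZVP, 15.6 kcal/mol at M06-2X/6-311+G(d,p) and 18.5 kcal/mol at ωB97M-V/def2-TZVP. Set against the level of the geometries, the shifts can be read one at a time. From B3LYP-D3(BJ)/def2-SVP to B3LYP/6-31G(d)//B3LYP-D3(BJ)/def2-SVP the barrier, counted from the separated molecules, rises by 7.1 kcal/mol; both barriers are in electronic energy in the gas phase. Next, from B3LYP-D3(BJ)/def2-SVP to B3LYP-D3(BJ)/def2-TZVP//B3LYP-D3(BJ)/def2-SVP the barrier, counted from the separated molecules, rises by 5.6 kcal/mol; both barriers are in electronic energy in the gas phase. Last, from B3LYP-D3(BJ)/def2-SVP to M06-2X/6-311+G(d,p)//B3LYP-D3(BJ)/def2-SVP the barrier, counted from the separated molecules, rises by 5.8 kcal/mol; both barriers are in electronic energy in the gas phase.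

Where does the step lead? The path shows a reaction energy that comes to -13.2 kcal/mol in electronic energy between the minima at the two ends of the path at B3LYP-D3(BJ)/def2-SVP in the gas phase. The step has a reaction energy that comes to -19.1 kcal/mol in electronic energy between the minima at the two ends of the path at ωB97M-V/def2-TZVP//B3LYP-D3(BJ)/def2-SVP in the gas phase.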